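This case opens at the reactant end of the path, with the two partners of the reaction as drawn: `C[N+:9](=[CH2:3])[N-:1]C(=O)C(F)(F)F.N#Cc1cccc([C:2]#[CH:4])c1>>C[N:9]1[CH2:3][CH:4]=[C:2](c2cccc(C#N)c2)[N:1]1C(=O)C(F)(F)F`. As drawn, from left to right, this step is a 1,3-dipolar cycloaddition of an azomethine imine to an alkyne. In `[CH2:3]=[N+:9](C)[N-:1]C(=O)C(F)(F)F`, N9 carries a methyl group, a double bond to the methylene carbon C3 and a single bond to N1. N9 bears the formal positive charge and N1 the formal negative charge, and N1 also carries the trifluoroacetyl group. In `[CH:4]#[C:2]c1cccc(C#N)c1`, a triple bond joins C2 and C4; C2 carries the benzene ring with its cyano group, and C4 carries one hydrogen atom.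

The product `C[N:9]1[CH2:3][CH:4]=[C:2](c2cccc(C#N)c2)[N:1]1C(=O)C(F)(F)F` holds a five-membered ring. Going round it, one meets N9, C3, C4, C2 and N1. The trifluoroacetyl group stays on N1, the methyl group on N9 and the benzene ring on C2, and the product shows no formal charge on either nitrogen. Two bonds form, C3-C4 and N1-C2. C3-N9 drops to a single bond. C4-C2, a triple bond in the alkyne partner, is a double bond in the product.

What the drawing leaves open is how the path runs between these two ends, and an account of that path needs its terms stated. Here the level is B3LYP-D3(BJ)/def2-SVP in the gas phase, energies are told in electronic energy and a barrier is measured from the complex of the two partners, save where something else is named. The charges are IAO charges and the bond orders are of Wiberg's kind, in the IAO basis.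

Where does the transition state lie? The transition state comes at 22% of the stretch of the path in which the bonds change. The pairs of atoms to watch are C3 with C4 and N1 with C2, and at 22% of the stretch of the path in which the bonds change, the electronic energy at B3LYP-D3(BJ)/def2-SVP in the gas phase is 13.3 kcal/mol above the complex of the two partners, with C3-C4 at 2.01 Å (bond order 0.43), N1-C2 at 2.84 Å (0.10). The climb to that saddle point comes out as a barrier of 13.3 kcal/mol above the complex of the two partners, in electronic energy at B3LYP-D3(BJ)/def2-SVP in the gas phase. Beside it stands a barrier of 19.0 kcal/mol above the complex of the two partners, in electronic energy at ωB97M-V/def2-TZVP//B3LYP-D3(BJ)/def2-SVP in the gas phase.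

How far have the bond changes come at this transition state? Judged by how far the bond changes have come at the transition state, 26% on average (under 40% early, over 60% late), the transition state is early; the per cent of the stretch says where it lies on the way, which is another measure.

Do C3-C4 and N1-C2 change together, or one after the other? Along the path N1-C2 lags behind C3-C4. C3-C4 reaches half of its change at 25% of the stretch of the path in which the bonds change, while N1-C2 reaches half of its change at 69% of that stretch. The path runs in one stage.

The bond to look at now is N1-C2, and at 74% of the stretch of the path in which the bonds change, the electronic energy at B3LYP-D3(BJ)/def2-SVP in the gas phase is 7.8 kcal/mol below the complex of the two partners, with C3-C4 at 1.54 Å (bond order 0.97), N1-C2 at 1.94 Å (0.59). The point at 74% of that stretch is not the path's end: its energy stands 36.1 kcal/mol above the minimum at the product end of the path. The step has a reaction energy that comes to -43.9 kcal/mol between the minima at the two ends of the path, in electronic energy at B3LYP-D3(BJ)/def2-SVP in the gas phase.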